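`O=c1o[cH:1][cH:5][cH:3][c:7]1Cl.c1csc([C:9]#[CH:2])c1`

Look for the bonds to be made, C7-C9 and C1-C2, in the reaction as drawn: `O=c1o[cH:1][cH:5][cH:3][c:7]1Cl.c1csc([C:9]#[CH:2])c1>>O=C1O[C@@H:1]2[CH:5]=[CH:3][C@@:7]1(Cl)[C:9](c1cccs1)=[CH:2]2`. As drawn, from left to right, this step is a Diels-Alder reaction of a 2-pyrone with an alkyne. Does anything have to break? Nothing breaks outright: the remaining changes are changes of bond order.

What does each molecule bring? The pyrone `O=c1o[cH:1][cH:5][cH:3][c:7]1Cl` is a six-membered ring of five carbons and one oxygen. Write it with localised double bonds, and you have C7-C3 and C5-C1 as double bonds and C3-C5 as a single bond. C1 is the ring carbon joined to the ring oxygen, and it bears a hydrogen; C5 and C3 each bear a hydrogen too. C7 bears the chlorine and is joined to the carbonyl carbon, which is bonded to that ring oxygen. The alkyne `[CH:2]#[C:9]c1cccs1` has a terminal carbon, C2, with its hydrogen, and an inner carbon, C9, which bears the thiophene ring, attached at a ring carbon next to the sulfur. As drawn, the chlorine-bearing end of the pyrone meets the thiophene-bearing end of the alkyne, and the oxygen-bearing end meets the terminal carbon.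

What happens to the old bonds? C7-C3 drops to a single bond, C5-C1 drops to a single bond, C3-C5 rises to a double bond, and the triple bond C9-C2 drops to a double bond.

What is new in the product? You get a six-membered all-carbon ring, spanned between C1 and C7 by the carbonyl carbon and the ring oxygen as a lactone bridge. C7 is now a saturated carbon bearing chlorine, and C1 a saturated carbon bearing hydrogen and oxygen.

The geometries come from B3LYP-D3(BJ)/def2-SVP; the barriers, electronic energies in the gas phase, count from the separated molecules. From B3LYP-D3(BJ)/def2-SVP to B3LYP-D3(BJ)/def2-TZVP this step's barrier goes from 12.2 kcal/mol to 16.2 kcal/mol: by +4.0 kcal/mol. That move has a median of +3.7 kcal/mol in its class (163 steps computed alike) and runs from +2.9 kcal/mol to +4.6 kcal/mol in eight of ten: this step lies inside that span. A next step of this class computed alike: its barrier at B3LYP-D3(BJ)/def2-SVP plus the class's median, give or take 0.9 kcal/mol, is what to expect at B3LYP-D3(BJ)/def2-TZVP: it held in eight of ten or more of these steps. This step's own sum, 15.9 kcal/mol, misses its barrier at B3LYP-D3(BJ)/def2-TZVP by 0.3 kcal/mol: within the allowance; taken as it is, the barrier at B3LYP-D3(BJ)/def2-SVP misses that at B3LYP-D3(BJ)/def2-TZVP by 4.0 kcal/mol; this step is itself among the 163 steps counted.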